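Student: A saddle point has one height, so how can the barrier of a ring closure come out as several different numbers?

Tutor: Let us start with the molecule and take the step as drawn, `C[C:3]#[N+:8][N-:1]/[C:5](C)=[N:6]/c1ccncc1>>C[c:3]1[n:8][n:1][c:5](C)[n:6]1-c1ccncc1`. On the left, C3 carries a methyl group and is triply bonded to N8, which bears the formal positive charge. N1 stands next to N8, bears the formal negative charge and is bonded to C5. C5 carries another methyl group and is doubly bonded to N6, and N6 carries the pyridine ring. The new bond is C3-N6, which forms between the two ends of that chain. In the product as drawn, C3-N8 drops from a triple to a double bond, N1-C5 gains double-bond character and C5-N6 drops to a single bond. The product has a new five-membered ring and no formal charges.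

As drawn, from left to right, this step is a ring closure of an N-imidoyl nitrile imine to a 4H-1,2,4-triazole.

Two questions are open. How high is the saddle point on the way to that ring? And how far does its height move when we change the kind of energy, the method, or what surrounds the molecule?

Energies are given in electronic energy at ωB97M-V/def2-TZVP//B3LYP-D3(BJ)/def2-SVP in the gas phase, unless something else is named, and a barrier is counted from the reactant at its lowest located minimum. With that convention, the calculation finds a barrier in electronic energy above the reactant at its lowest located minimum at ωB97M-V/def2-TZVP//B3LYP-D3(BJ)/def2-SVP in the gas phase that comes to 4.4 kcal/mol. This is where our tour begins, and every further number belongs to the same saddle point.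

Now change the kind of energy, one term at a time. Zero-point energy is the vibrational energy that a molecule keeps even in its lowest vibrational state. With that term included, the calculation has a barrier in electronic energy with zero-point energy above the reactant at its lowest located minimum at ωB97M-V/def2-TZVP//B3LYP-D3(BJ)/def2-SVP in the gas phase that comes to 3.9 kcal/mol. Enthalpy is the next kind, and here we meet a barrier in enthalpy above the reactant at its lowest located minimum at ωB97M-V/def2-TZVP//B3LYP-D3(BJ)/def2-SVP in the gas phase that comes to 3.3 kcal/mol. Free energy in its harmonic form brings a barrier in free energy (harmonic, 1 atm) above the reactant at its lowest located minimum at ωB97M-V/def2-TZVP//B3LYP-D3(BJ)/def2-SVP in the gas phase that comes to 5.1 kcal/mol, and the other standard state brings a barrier in free energy (harmonic, 1 M) above the reactant at its lowest located minimum at ωB97M-V/def2-TZVP//B3LYP-D3(BJ)/def2-SVP in the gas phase that comes to 5.1 kcal/mol. Treating the low modes differently brings a barrier in free energy (low modes after Grimme, 1 atm) above the reactant at its lowest located minimum at ωB97M-V/def2-TZVP//B3LYP-D3(BJ)/def2-SVP in the gas phase that comes to 4.5 kcal/mol, and the other standard state then brings a barrier in free energy (low modes after Grimme, 1 M) above the reactant at its lowest located minimum at ωB97M-V/def2-TZVP//B3LYP-D3(BJ)/def2-SVP in the gas phase that comes to 4.5 kcal/mol.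

The passage from one kind to the next can also be stated as a shift. Going from electronic energy to electronic energy with zero-point energy at B3LYP-D3(BJ)/def2-SVP in the gas phase moves the barrier, counted from the reactant at its lowest located minimum, by 0.5 kcal/mol, which counts as about the same. Likewise, going from electronic energy to free energy (harmonic, 1 atm) at B3LYP-D3(BJ)/def2-SVP in the gas phase moves the barrier, counted from the reactant at its lowest located minimum, by 0.7 kcal/mol, which counts as about the same. In the same way, going from electronic energy to free energy (low modes after Grimme, 1 M) at B3LYP-D3(BJ)/def2-SVP in the gas phase moves the barrier, counted from the reactant at its lowest located minimum, by 0.2 kcal/mol, which counts as about the same.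

Next, keep the geometries and change the method. Keeping the structures of the saddle point and of the minima on both sides as B3LYP-D3(BJ)/def2-SVP gave them, the barrier in electronic energy above the reactant at its lowest located minimum in the gas phase is 5.5 kcal/mol at B3LYP-D3(BJ)/def2-SVP, 5.2 kcal/mol at B3LYP-D3(BJ)/def2-TZVP, 6.6 kcal/mol at M06-2X/def2-TZVP, 5.6 kcal/mol at PBE0-D3(BJ)/def2-SVP and 4.4 kcal/mol at ωB97M-V/def2-TZVP. Taken one at a time, set against B3LYP-D3(BJ)/def2-SVP, B3LYP-D3(BJ)/def2-TZVP//B3LYP-D3(BJ)/def2-SVP moves the barrier, counted from the reactant at its lowest located minimum, by 0.2 kcal/mol, which counts as about the same, both in electronic energy in the gas phase. Then, set against B3LYP-D3(BJ)/def2-SVP, M06-2X/def2-TZVP//B3LYP-D3(BJ)/def2-SVP raises the barrier, counted from the reactant at its lowest located minimum, by 1.1 kcal/mol, both in electronic energy in the gas phase. And set against B3LYP-D3(BJ)/def2-SVP, PBE0-D3(BJ)/def2-SVP//B3LYP-D3(BJ)/def2-SVP moves the barrier, counted from the reactant at its lowest located minimum, by 0.1 kcal/mol, which counts as about the same, both in electronic energy in the gas phase.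

Solvent comes last, as a continuum around the molecule. Going from the gas phase to a conductor-like polarizable continuum model of acetonitrile at B3LYP-D3(BJ)/def2-SVP, in electronic energy, moves the barrier, counted from the reactant at its lowest located minimum, by 0.9 kcal/mol, which counts as about the same. Likewise, going from the gas phase to a conductor-like polarizable continuum model of toluene at B3LYP-D3(BJ)/def2-SVP, in electronic energy, moves the barrier, counted from the reactant at its lowest located minimum, by 0.5 kcal/mol, which counts as about the same. In the same way, going from the gas phase to the SMD (solvation model based on density) continuum model of toluene at B3LYP-D3(BJ)/def2-SVP, in electronic energy, moves the barrier, counted from the reactant at its lowest located minimum, by 0.7 kcal/mol, which counts as about the same.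

So where does the ring closure lead? The step has a reaction energy in electronic energy between the minima at the two ends of the path at B3LYP-D3(BJ)/def2-SVP in the gas phase that comes to -48.5 kcal/mol. The step shows a reaction energy in electronic energy between the minima at the two ends of the path at ωB97M-V/def2-TZVP//B3LYP-D3(BJ)/def2-SVP in the gas phase that comes to -55.6 kcal/mol.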